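A: Here is the step as drawn: `C1CCC([C:3](=[CH2:1])[CH2:8][N:4]=[N+:2]=[N-:7])C1>>C1CCC([C:3]([CH2:1][N:7]=[N+:2]=[N-:4])=[CH2:8])C1`. On the left, C3 carries a cycloalkyl substituent and a double bond to the methylene end C1. Its third neighbour is the methylene carbon C8, which holds the azide group through N4.

B: And the substituent?

A: It is a ring of five carbons, and it is drawn alike on both sides of the arrow.

B: What happens at the azide?

A: N2 is the central nitrogen and N7 the terminal one. Reading across the arrow, N7-C1 forms and N4-C8 breaks. C3-C1 drops to a single bond and C8-C3 rises to a double bond.

B: What kind of step is that?

A: As drawn, from left to right, this step is a [3,3]-sigmatropic shift of an allylic azide (Winstein rearrangement). The molecules on the two sides of this step are the same, though atoms have changed places: the step is degenerate.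

B: Then the open questions are these. How high is the saddle point, and how far does the quoted barrier move from one kind of energy to the next?

A: The setting, unless another is named: electronic energy, ωB97M-V/def2-TZVP//B3LYP-D3(BJ)/def2-SVP, the gas phase, with a barrier measured from the reactant at its lowest located minimum. The calculation finds a 27.3 kcal/mol barrier at ωB97M-V/def2-TZVP//B3LYP-D3(BJ)/def2-SVP in the gas phase, in electronic energy, above the reactant at its lowest located minimum.

B: Now add the zero-point energy.

A: That correction brings a 26.1 kcal/mol barrier at ωB97M-V/def2-TZVP//B3LYP-D3(BJ)/def2-SVP in the gas phase, in electronic energy with zero-point energy, above the reactant at its lowest located minimum.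

B: And the next kind along?

A: Next comes a 25.7 kcal/mol barrier at ωB97M-V/def2-TZVP//B3LYP-D3(BJ)/def2-SVP in the gas phase, in enthalpy, above the reactant at its lowest located minimum.

B: What about free energy?

A: The harmonic treatment yields a 27.1 kcal/mol barrier at ωB97M-V/def2-TZVP//B3LYP-D3(BJ)/def2-SVP in the gas phase, in free energy (harmonic, 1 atm), above the reactant at its lowest located minimum.

B: What does the treatment of low modes after Grimme do?

A: It places each vibration's entropy between that of a harmonic oscillator and that of a free rotor, the softer the vibration the closer to the rotor, while zero-point energy and enthalpy stay harmonic. With it, the saddle point stands at a 26.6 kcal/mol barrier at ωB97M-V/def2-TZVP//B3LYP-D3(BJ)/def2-SVP in the gas phase, in free energy (low modes after Grimme, 1 atm), above the reactant at its lowest located minimum.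

B: And with the other standard state?

A: The harmonic treatment then yields a 27.1 kcal/mol barrier at ωB97M-V/def2-TZVP//B3LYP-D3(BJ)/def2-SVP in the gas phase, in free energy (harmonic, 1 M), above the reactant at its lowest located minimum. The treatment after Grimme yields a 26.6 kcal/mol barrier at ωB97M-V/def2-TZVP//B3LYP-D3(BJ)/def2-SVP in the gas phase, in free energy (low modes after Grimme, 1 M), above the reactant at its lowest located minimum.

B: Where does the step lead?

A: The path has a reaction energy of -0.2 kcal/mol at B3LYP-D3(BJ)/def2-SVP in the gas phase, in electronic energy, between the minima at the two ends of the path. The same path has a reaction energy of 0.0 kcal/mol at ωB97M-V/def2-TZVP//B3LYP-D3(BJ)/def2-SVP in the gas phase, in electronic energy, between the minima at the two ends of the path.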